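The question: which bonds change in `CC[C:3]#[N+:9][S-:8].FC(F)(F)[C:5]#[CH:2]>>CC[c:3]1[n:9][s:8][cH:2][c:5]1C(F)(F)F`, and how high is the barrier of that step?

Two bonds have to be made, C3-C5 and S8-C2, and no bond has to be broken outright. C3-N9 and C5-C2 are drawn as triple bonds on the left and stand as ring bonds on the right, so each goes down in order.

The first partner is a nitrile sulfide: a chain of three atoms, C3, N9 and S8, with the ethyl group on C3, a formal plus on N9 and a formal minus on S8. The two ends of this chain are C3 and S8, and these are the atoms that take up new bonds. The second partner is trifluoropropyne, a terminal alkyne whose two carbons are C5, which carries the trifluoromethyl group, and C2, which carries the hydrogen. Each end of the chain meets one end of the triple bond: C3 bonds to C5, and S8 bonds to C2. The product as drawn holds a five-membered ring, and going round it one meets C3, N9, S8, C2 and C5. The nitrogen-sulfur link is present on both sides of the equation. The formal charges on N9 and S8 are gone in the product as drawn. The hydrogen stays on C2, so no atom migrates, and the step is a plain addition of the two partners. Which end goes where can be read off the product: the carbons bearing the ethyl and trifluoromethyl groups are neighbours in the ring, and C2 is bonded to sulfur. The height of the barrier is the remaining part of the question.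

No structure was relaxed in a solvent: each number there rests on single points at the gas-phase geometries and is set against the gas phase; energies are electronic, at B3LYP-D3(BJ)/def2-SVP, the barrier counted from the complex of the two partners; 0.5 kcal/mol or less counts as about the same. For this step the calculation finds a barrier of 9.1 kcal/mol in the gas phase. For acetonitrile, the conductor-like model raises the barrier by 1.2 kcal/mol; SMD raises it by 1.3 kcal/mol. For toluene, the conductor-like model raises the barrier by 0.6 kcal/mol; SMD raises it by 0.9 kcal/mol. Acetonitrile leaves the barrier 0.6 kcal/mol above where toluene leaves it, both in the conductor-like model. The trifluoromethyl group stays on C5 and the ethyl group stays on C3 across the step. By charge is meant the IAO charge. The labelled atoms are C3, the nitrile carbon bearing the ethyl group, N9 and S8, the nitrogen and sulfur of the chain, C2, the alkyne carbon bearing the hydrogen, and C5, the alkyne carbon bearing the trifluoromethyl group; at them C3-C5 and S8-C2 form, and C3-N9 and C5-C2 go down in order. At the transition state the labelled atoms bear about as much charge, signs aside, as at the reactant end of the path. Of every 100 steps computed alike whose labelled atoms bear about as much charge, signs aside, at the transition state, acetonitrile in the conductor-like model lowers the barrier in 54, leaves it about the same in 33 and raises it in 13: this step is one of the 13 with the higher barrier; in SMD acetonitrile raises this step's barrier.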